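I start with the drawings and ask what sits on each reacting atom. One partner is the same in all four members: `O=[C:6]=[CH:2]Cl`. C2 carries a chlorine and a hydrogen and is doubly bonded to C6. C6 carries a terminal oxygen by a second double bond. The other partner is an aldehyde, written for the methoxycarbonyl member as `COC(=O)[CH:9]=[O:7]`. C9 carries a hydrogen and one group and is doubly bonded to O7. That group is the one thing that varies. The chlorine on C2 stays the same throughout.

Now I write out what has to change. For the methoxycarbonyl member the step is `O=[C:6]=[CH:2]Cl.COC(=O)[CH:9]=[O:7]>>COC(=O)[C@H:9]1[C@@H:2](Cl)[C:6](=O)[O:7]1`. For the trifluoromethyl member it is `O=[C:6]=[CH:2]Cl.FC(F)(F)[CH:9]=[O:7]>>O=[C:6]1[C@H:2](Cl)[C@H:9](C(F)(F)F)[O:7]1`. The atom labels are shared, and I use them for all four. C2-C9 forms. C6-O7 forms. C2-C6 drops to a single bond. C9-O7 drops to a single bond. C9 is joined to C2 and O7 is joined to C6, so a ring closes.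

I count the neighbours to be sure. C2 goes from three to four: chlorine, hydrogen, C6, C9. C9 also goes from three to four: hydrogen, the group, O7, C2. C6 goes from two to three. O7 goes from one to two. The product `COC(=O)[C@@H:9]1[O:7][C:6](=O)[C@@H:2]1Cl` holds a four-membered ring of three carbons and one oxygen. The other three products hold that same ring. The chlorine and the varied group end up on neighbouring ring atoms, C2 and C9.

Next I go through the aldehydes. `COC(=O)[CH:9]=[O:7]` puts the methoxycarbonyl group on C9, bound through its carbonyl carbon. `C[CH:9]=[O:7]` puts a methyl group there. `CC(C)(C)[CH:9]=[O:7]` puts a tert-butyl group there. `[O:7]=[CH:9]C(F)(F)F` puts a trifluoromethyl group there. In every member a carbon of the group is bonded directly to C9, so the variation begins one bond away from a reacting atom. I sort the members by what that attached carbon carries. It carries two oxygens in the methoxycarbonyl member and three fluorines in the trifluoromethyl member. It carries three hydrogens in the methyl member and three methyl groups in the tert-butyl member. That gives me two pairs as drawn.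

I now have my questions. How high is the barrier in each member? How far have the two new bonds come at the transition state? Which other quantity goes along with the barrier from member to member? These need energies, and for everything below, unless something else is named, an energy here is an electronic energy at ωB97M-V/def2-TZVP on geometries from B3LYP-D3(BJ)/def2-SVP in the gas phase, and a barrier is counted from the separated molecules.

I take the methoxycarbonyl and methyl members as one pair. As computed, the barrier in electronic energy above the separated molecules at ωB97M-V/def2-TZVP//B3LYP-D3(BJ)/def2-SVP in the gas phase for the methoxycarbonyl member, 17.0 kcal/mol, is lower than that for the methyl member, 18.3 kcal/mol. Then I take the other two: the barrier in electronic energy above the separated molecules at ωB97M-V/def2-TZVP//B3LYP-D3(BJ)/def2-SVP in the gas phase for the trifluoromethyl member, 16.2 kcal/mol, is lower than that for the tert-butyl member, 17.9 kcal/mol. Across the series the calculation gives a range of 2.1 kcal/mol between the lowest and the highest value of the barrier in electronic energy above the separated molecules at ωB97M-V/def2-TZVP//B3LYP-D3(BJ)/def2-SVP in the gas phase in the series.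

I have the barriers and turn to the saddle points themselves, and I fix the terms now: bond orders are Wiberg bond orders in the IAO basis and charges are IAO charges, at B3LYP-D3(BJ)/def2-SVP. Where on the path do these saddle points stand? The transition state is early in all four members. How far have the new bonds come, member by member? On average the two forming bonds stand at 31% of their change in bond order at the transition state of the methoxycarbonyl member, and on average the two forming bonds stand at 33% of their change in bond order at the transition state of the methyl member. For the other pair, on average the two forming bonds stand at 31% of their change in bond order at the transition state of the tert-butyl member, and on average the two forming bonds stand at 29% of their change in bond order at the transition state of the trifluoromethyl member. How evenly do the bonds change? In rising order of the synchronicity at the transition state: the trifluoromethyl member, 0.76, and the methyl member, 0.80, about the same; the methoxycarbonyl member, 0.86, and the tert-butyl member, 0.86, about the same.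

Now I go round the ring atoms, one charge at a time. I begin at C6, the carbon that takes up the aldehyde oxygen. In rising order of the charge on C6 at the transition state: the methyl member, 0.44 e, and the methoxycarbonyl member, 0.46 e, and the tert-butyl member, 0.46 e, about the same; the trifluoromethyl member, 0.49 e. Then I look at O7, its new partner. In rising order of the charge on O7 at the transition state: the trifluoromethyl member, -0.45 e; the tert-butyl member, -0.41 e; the methyl member, -0.38 e, and the methoxycarbonyl member, -0.37 e, about the same. Then comes C2, the carbon with the chlorine. The calculation finds a charge of -0.32 e on C2 at the transition state of the methoxycarbonyl member and a charge of -0.33 e on C2 at the transition state of the methyl member. For the other pair it finds a charge of -0.35 e on C2 at the transition state of the tert-butyl member and a charge of -0.32 e on C2 at the transition state of the trifluoromethyl member. I end the round at C9, the atom that carries the varied group. In rising order of the charge on C9 at the transition state: the methoxycarbonyl member, 0.18 e, and the trifluoromethyl member, 0.18 e, about the same; the methyl member, 0.25 e, and the tert-butyl member, 0.26 e, about the same. Does the charge on C9 go along with the barrier here?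

Among the four members, in every pair that differs in both, the lower barrier in electronic energy above the separated molecules at ωB97M-V/def2-TZVP//B3LYP-D3(BJ)/def2-SVP in the gas phase goes with the less positive charge on C9 at the transition state.

Now the reaction energy. In the calculation, in rising order of the reaction energy in electronic energy between the separate, relaxed molecules of the two sides at ωB97M-V/def2-TZVP//B3LYP-D3(BJ)/def2-SVP in the gas phase: the methoxycarbonyl member, -40.4 kcal/mol, and the trifluoromethyl member, -40.4 kcal/mol, about the same; the methyl member, -38.1 kcal/mol; the tert-butyl member, -36.2 kcal/mol. Does the reaction energy go along with the barrier here?

Among the four members, in every pair that differs in both, the lower barrier in electronic energy above the separated molecules at ωB97M-V/def2-TZVP//B3LYP-D3(BJ)/def2-SVP in the gas phase goes with the lower reaction energy between the separate, relaxed molecules of the two sides.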